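A: The forecaster could see the two drawn structures, the list of changing bonds, and the level and medium. It could see no energy, no length and no bond order. The reactant is `C[C:1]1([C@@H:6](C)N)O[O:5]1` and the product is `C[C@H:1]1O[O:5][C@@:6]1(C)N`.

B: Read the drawing for me.

A: In the reactant C1 sits in a three-membered ring with two oxygen atoms, one of them O5. C6 is attached to C1 from outside the ring and bears a methyl group, an amino group and H6. In the product C6 has entered the ring, which now counts four members. C1-O5 breaks, C6-O5 forms, C6-H6 breaks, C1-H6 forms.

B: How did the forecaster get from there to a barrier?

A: The forecaster reasoned that O5 would keep its electrons as it left C1. It reasoned that H6 would then cross as a hydride, and that C6 would be left short of electrons. The amino group on C6 was expected to support that carbon with its lone pair. Even so, the forecaster judged that reorganising four bonds at once through a bridged hydrogen should be costly.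

B: And the geometry?

A: The forecaster thought the step would not release much energy. It reasoned that H6 should bridge the two carbons, so that the transition state should lie midway. It expected the forming bond to H6 to be somewhat longer than the breaking one, and it expected both to be stretched.

B: Then start with the hydrogen. Where is it at the saddle point?

A: On the receiving side the optimised structure has C1-H6 measuring 1.36 Å at the transition state. The forecast of 1.38 Å for C1-H6 came out 0.02 Å too long, which counts as a hit.

B: And on the side it leaves?

A: There the geometry shows C6-H6 measuring 1.54 Å. For this bond, the forecast of 1.28 Å for C6-H6 came out 0.26 Å too short.

B: What of the two bonds to O5?

A: The same structure has C1-O5 measuring 1.91 Å and C6-O5 measuring 2.70 Å.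

B: Lengths alone do not tell how far each bond has come. Which measure do you use?

A: A word on terms: by bond order is meant the Wiberg bond order in the IAO basis, by charge the IAO charge, at B3LYP-D3(BJ)/def2-SVP. By that measure C1-O5 has made 73% of its change in bond order at the transition state, and C6-H6 has made 65% of its change in bond order. On the forming side C1-H6 has made 49% of its change in bond order, while C6-O5 has made 3% of its change in bond order.

B: And over all four?

A: On average the four forming and breaking bonds stand at 47% of their change in bond order. On the position of the saddle point, the blind forecast that the transition state would be central holds: this is a central transition state.

B: Does the path pause anywhere?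

A: The path has a single stage, and along the path C1-O5 changes before C6-O5.

B: Now the height. What is the convention?

A: Throughout, barriers are counted from the minimum at the reactant end of the path; unless something else is named they are given in electronic energy, in the gas phase, at ωB97M-V/def2-TZVP//B3LYP-D3(BJ)/def2-SVP. The climb from the three-membered ring comes out as a 64.6 kcal/mol barrier in electronic energy above the minimum at the reactant end of the path at ωB97M-V/def2-TZVP//B3LYP-D3(BJ)/def2-SVP in the gas phase.

B: How does that compare?

A: The blind forecast of 36.0 kcal/mol for the barrier in electronic energy above the minimum at the reactant end of the path at ωB97M-V/def2-TZVP//B3LYP-D3(BJ)/def2-SVP in the gas phase came out 28.6 kcal/mol too low.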